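Question: for the rearrangement `FC(F)(F)O[C:6]([CH2:1][O:8][CH:4]=[CH2:2])=[CH2:7]>>FC(F)(F)O[C:6](=[CH2:1])[CH2:7][CH2:2][CH:4]=[O:8]`, how high is the barrier at each of four levels of theory when all of them use one set of optimised geometries?

One bond has to be made and one has to be broken. C2-C7 forms between the two methylene ends of the chain. O8-C1 breaks, which frees the ether oxygen from its methylene carbon. The remaining four bonds of the reacting skeleton change their order as drawn. C4-O8 rises to a double bond and gives the aldehyde of the product. C1-C6 rises to a double bond. C2-C4 drops to a single bond, and C6-C7 drops to a single bond. The trifluoromethoxy group stays on C6 throughout and takes no part in the list of changing bonds. The reactant is `C=COCC(=C)OC(F)(F)F` and the product is `C=C(CCC=O)OC(F)(F)F`.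

At the saddle point the reacting atoms C1, C6, C7, C2, C4 and O8 form a ring of six atoms, and its shape is a chair. This saddle point and the minima on both sides of it were optimised at B3LYP-D3(BJ)/def2-SVP in the gas phase. Each of the other levels is a single point on those geometries.

Two things are open. What does the step from the geometry's own level to each of the other three levels do to the barrier? And what are the four barriers themselves?

An energy needs its convention before it can be read: the level is B3LYP-D3(BJ)/def2-SVP in the gas phase and the energies are given in electronic energy, unless something else is named; a barrier is counted from the reactant at its lowest located minimum.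

The shifts are taken with the basis set changed at the start, then with another functional in that basis set, then with a third functional in the basis set of the geometry. For the change of basis set, in electronic energy in the gas phase, the change from B3LYP-D3(BJ)/def2-SVP to B3LYP-D3(BJ)/def2-TZVP//B3LYP-D3(BJ)/def2-SVP lowers the barrier, counted from the reactant at its lowest located minimum, by 1.4 kcal/mol. For the second of the three changes, in electronic energy in the gas phase, the change from B3LYP-D3(BJ)/def2-SVP to M06-2X/def2-TZVP//B3LYP-D3(BJ)/def2-SVP raises the barrier, counted from the reactant at its lowest located minimum, by 6.1 kcal/mol. For the third, in electronic energy in the gas phase, the change from B3LYP-D3(BJ)/def2-SVP to PBE0-D3(BJ)/def2-SVP//B3LYP-D3(BJ)/def2-SVP raises the barrier, counted from the reactant at its lowest located minimum, by 2.8 kcal/mol.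

Now the barriers themselves, in that order of levels. The starting value of the comparison is a barrier of 29.5 kcal/mol in electronic energy above the reactant at its lowest located minimum at B3LYP-D3(BJ)/def2-SVP in the gas phase. The single point that keeps the functional yields a barrier of 28.1 kcal/mol in electronic energy above the reactant at its lowest located minimum at B3LYP-D3(BJ)/def2-TZVP//B3LYP-D3(BJ)/def2-SVP in the gas phase. Next stands a barrier of 35.6 kcal/mol in electronic energy above the reactant at its lowest located minimum at M06-2X/def2-TZVP//B3LYP-D3(BJ)/def2-SVP in the gas phase. The calculation closes the series with a barrier of 32.3 kcal/mol in electronic energy above the reactant at its lowest located minimum at PBE0-D3(BJ)/def2-SVP//B3LYP-D3(BJ)/def2-SVP in the gas phase.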